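Note to self: start at the reactant end of the path, with every bond still as drawn: `N#Cc1ccc(-c2ccc([C:1]3=[CH:3][C:9](=[O:8])[C:5](=[O:2])[O:4]3)cc2)cc1>>N#Cc1ccc(-c2ccc([C:1]([CH:3]=[C:9]=[O:8])=[O:4])cc2)cc1.[C-:5]#[O+:2]`. As drawn, from left to right, this step is a loss of carbon monoxide from a furan-2,3-dione to an alpha-oxoketene.

The reactant is one molecule with a five-membered ring. Walking round that ring: O4, C1, C3, C9, C5, and back to O4. C1 is the ring carbon that carries the substituent, a biphenyl unit joined through a para position, with a cyano group at the para position of the outer benzene ring. C1 and C3 share the ring's carbon-carbon double bond, and C3 bears one hydrogen. C9 is a ketone carbon with O8 on it. C5 is the lactone carbonyl carbon: O2 is its carbonyl oxygen and O4 its ring oxygen. C9 and C5 are neighbours, so the ring holds two adjacent carbonyl groups. O4 links C5 to C1, the carbon with the aryl group on it.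

Now the bookkeeping across the arrow. Two bonds break: O4-C5 and C5-C9. Both of them end at C5, so the ring opens and C5 leaves with O2 as carbon monoxide. No new connection appears between atoms that were apart in the reactant. Everything else is a change of order along the atoms that stay. O4-C1 rises to a double bond, which makes C1 a ketone carbon still bearing the aryl group. C3-C1 drops to a single bond. C9-C3 rises to a double bond. C5-O2 rises to a triple bond in the carbon monoxide. C9-O8 is drawn double on both sides of the arrow. C9 ends up as the central ketene carbon, with C3 and O8 as its two double-bonded neighbours. C3 still carries its hydrogen and now stands between the ketone carbon C1 and the ketene carbon C9. The open chain of the product therefore reads: aryl group, C1 with O4 on it, C3, C9, O8. The biphenyl unit and its cyano group are drawn the same on both sides.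

A bond's progress is the share made of its change in Wiberg bond order from end to end of the path; the energies, electronic, in the gas phase, at B3LYP-D3(BJ)/def2-SVP, count from the minimum at the reactant end of the path. This step's barrier is 28.2 kcal/mol and its reaction energy +19.0 kcal/mol. At the saddle point O4-C5 measures 2.08 Å (bond order 0.25) and C5-C9 measures 2.08 Å (bond order 0.36). At the saddle point the two breaking bonds have come 67% of their way on the mean; its class, 158 steps computed alike, has a median of 69%, with eight of ten from 65% to 74%: this step lies inside that span. Up to a reaction energy of +18.8 kcal/mol, their median, these steps make up the less uphill half, with saddle points at a median of 67%; the other half at 72%: in this class the bonds have come less far at the saddle points of the less uphill steps; this step is of the more uphill half. Three classes, computed alike and ordered by their median reaction energies, each with that median and, behind it, the median of how far the bonds have come at its saddle points: a 1,3-dipolar cycloaddition of a nitrile ylide to an alkyne, 46 steps: -91.5 kcal/mol, 16%; a [3,3]-sigmatropic rearrangement of an allylic cyanate or thiocyanate to an isocyanate or isothiocyanate, 162 steps: -29.8 kcal/mol, 38%; this step's class, 158 steps: +18.8 kcal/mol, 69%. Of every 100 steps of this step's class 78 have the bond in O4-C5's place further along at the saddle point, 0 the one in C5-C9's place, and in 22 the two are level or no call can be made; in this step O4-C5 is the further along.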